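The bonds to be made and broken are read from the drawn reaction `c1cc(C/[C:8](=[O+:9]/[O-:5])[CH2:4]c2ccncc2)ccn1>>c1cc(C/[C:8]([O:9][OH:5])=[CH:4]/c2ccncc2)ccn1`: H4-O5 forms and H4-C4 breaks. The step drawn here, read from left to right, is a 1,4-shift of a hydrogen from the syn alkyl group of a carbonyl oxide to its end oxygen. In the reactant, C8 is the carbon of the carbonyl oxide unit. It is double-bonded to O9, which carries the formal positive charge, and O9 is singly bonded to the end oxygen O5, which carries the formal negative charge. The molecule as a whole is neutral. C8 bears no hydrogen and has two carbon substituents. One is an unlabelled methylene group that links C8 to a pyridine ring, attached through the ring carbon para to the nitrogen. The other is C4, also a methylene carbon, which bears H4, a second hydrogen and a second pyridine ring, attached in the same way. H4 passes from C4 to O5, an atom reached from C4 through C8 and O9. As drawn, C4-C8 rises to a double bond and C8-O9 drops to a single bond. The product has no formal charges: O5 now bears the former H4, which makes a hydroperoxide group on C8, and C4, with one hydrogen and its pyridine ring, is an alkene carbon double-bonded to C8. The geometries come from B3LYP-D3(BJ)/def2-SVP; the barriers, electronic energies in the gas phase, count from the reactant at its lowest located minimum. This step's barrier reads 18.7 kcal/mol at B3LYP-D3(BJ)/def2-SVP and 20.3 kcal/mol at B3LYP-D3(BJ)/def2-TZVP, a move by +1.6 kcal/mol. In its class, 52 steps computed alike, the same change comes to +1.3 kcal/mol in the median and to between +0.6 kcal/mol and +1.8 kcal/mol in eight of ten: this step lies inside that span. For a next step of this class computed alike, add the class's median to its barrier at B3LYP-D3(BJ)/def2-SVP and allow 0.7 kcal/mol either way for the barrier at B3LYP-D3(BJ)/def2-TZVP: in the class itself that held for eight of ten or more of the steps. This step's own two misses: 1.6 kcal/mol with nothing added, 0.3 kcal/mol with the median added (20.0 kcal/mol against 20.3 kcal/mol); the second is within the allowance. This step is itself among the 52 steps counted.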